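Let us start with what is drawn. On one side we have `CC(=O)/[CH:9]=[N+:7](/C)[O-:3]`: C9 carries an acetyl group and a hydrogen, N7 carries a methyl group and the formal positive charge, O3 carries the formal negative charge. On the other side stands `O=[N+]([O-])[CH:1]=[CH2:5]`: C1 bears the nitro group, C5 is a plain methylene end. In the product `CC(=O)[C@@H:9]1[N:7](C)[O:3][CH2:5][C@@H:1]1[N+](=O)[O-]` we see a five-membered ring in which the acetyl and nitro groups sit on neighbouring carbons. C9-C1 forms and O3-C5 forms. C9-N7 drops to a single bond, and C1-C5 drops to a single bond. At the transition state the reacting atoms form a ring of five, and the approach we discuss is exo, with the acetyl carbonyl group s-trans to the C9-N7 double bond.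

What would one say from the drawing alone? The forecaster reasoned that the acetyl group and the nitro group both pull electrons, so that neither partner could donate well to the other. It reasoned that this pairing should put the barrier somewhat above that of an ordinary addition of this type, and it thought that joining two substituted carbons would add to the cost. For the reaction energy the forecaster argued that trading two pi bonds for two sigma bonds should release much energy. It expected the lost conjugation of the acetyl group and the neighbouring substituents to temper that release.

Now we need a convention before any number goes on the board: energies are given in electronic energy at ωB97M-V/def2-TZVP//B3LYP-D3(BJ)/def2-SVP in the gas phase, unless something else is named, and a barrier is counted from the separated molecules. For the saddle point the calculation finds a barrier of 10.1 kcal/mol in electronic energy above the separated molecules at ωB97M-V/def2-TZVP//B3LYP-D3(BJ)/def2-SVP in the gas phase. On that height, the blind forecast of 13.0 kcal/mol for the barrier in electronic energy above the separated molecules at ωB97M-V/def2-TZVP//B3LYP-D3(BJ)/def2-SVP in the gas phase lies 2.9 kcal/mol over the calculated value. The other side of the step comes out as a -30.3 kcal/mol reaction energy in electronic energy between the separate, relaxed molecules of the two sides at ωB97M-V/def2-TZVP//B3LYP-D3(BJ)/def2-SVP in the gas phase. The blind forecast of -25.0 kcal/mol for the reaction energy in electronic energy between the separate, relaxed molecules of the two sides at ωB97M-V/def2-TZVP//B3LYP-D3(BJ)/def2-SVP in the gas phase lies 5.3 kcal/mol over the calculated value.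

That bare number is only one way to quote this saddle point, and we walk through the kinds of energy in turn. With the vibrational ground level included, going from electronic energy to electronic energy with zero-point energy at B3LYP-D3(BJ)/def2-SVP in the gas phase raises the barrier, counted from the separated molecules, by 1.4 kcal/mol. The enthalpy of activation is the enthalpy of the transition state minus that of the reactants, thermal terms included. Here going from electronic energy to enthalpy at B3LYP-D3(BJ)/def2-SVP in the gas phase moves the barrier, counted from the separated molecules, by 0.7 kcal/mol, which counts as about the same. The free energy is the next kind: going from electronic energy to free energy (harmonic, 1 atm) at B3LYP-D3(BJ)/def2-SVP in the gas phase raises the barrier, counted from the separated molecules, by 14.8 kcal/mol. If we treat the low modes after Grimme, we obtain a barrier of 25.2 kcal/mol in free energy (low modes after Grimme, 1 atm) above the separated molecules at ωB97M-V/def2-TZVP//B3LYP-D3(BJ)/def2-SVP in the gas phase. Finally we change the standard state, and what we write down is a barrier of 23.0 kcal/mol in free energy (harmonic, 1 M) above the separated molecules at ωB97M-V/def2-TZVP//B3LYP-D3(BJ)/def2-SVP in the gas phase.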